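On seeing the two structures, the forecaster thought of a group transfer in which one molecule hands over a hydrogen while a second bond closes in the same motion. The drawn reaction is `C[CH:6]=[O:9].N#C[N:8]=[CH2:5]>>C/[C-:6]=[O+:9]/[CH2:5][NH:8]C#N`. What has to be known before anything else is who carries what: partner A is `C[CH:6]=[O:9]`, which bears H6, C6 and O9, and partner B is `[CH2:5]=[N:8]C#N`, which bears C5 and N8. Read off the drawing, C6-H6 breaks, H6-N8 forms and O9-C5 forms, and the product is drawn with a negative formal charge on C6 and a positive one on O9.

The forecaster reasoned that C6 would be left as a carbene-like carbon once H6 had gone. It reasoned that the methyl group on C6 should give only weak support to such a centre. The product was thought to be very unstable, so the forecaster expected a strongly uphill step with a high barrier. The forecaster argued that the cyano group on N8 would make that nitrogen a poor place for the hydrogen, while it expected C5 to become a better target for O9. In the forecaster's view this help should fall short of the cost of breaking a strong formyl carbon-hydrogen bond. From the uphill course the forecaster inferred that the transition state should look like the product. It pictured C6-H6 as considerably stretched, and it expected O9-C5 to be fairly short yet still longer than an ordinary ether bond.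

What does the saddle point look like? The reacting atoms form a ring of five atoms there, and the path has a single stage. The bond that must be given up comes up for inspection. The path starts with C6-H6 measuring 1.12 Å at the reactant end of the path, and the optimised structure has C6-H6 measuring 1.52 Å at the transition state. On this length, the forecast of 1.45 Å for C6-H6 came out 0.07 Å too short, which counts as a hit.

Where does the hydrogen stand relative to its new home? The calculation finds H6-N8 measuring 1.20 Å, to be set against H6-N8 measuring 1.02 Å at the product end of the path.

How close have oxygen and carbon come? At the saddle point one reads O9-C5 measuring 1.60 Å at the transition state, and the path ends with O9-C5 measuring 1.47 Å at the product end of the path. The blind forecast of 1.75 Å for O9-C5 at the transition state came out 0.15 Å too long, which counts as a hit.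

Lengths alone do not tell how much bonding has changed, and a convention is needed for that: bond orders are Wiberg bond orders in the IAO basis and charges are IAO charges, at B3LYP-D3(BJ)/def2-SVP. By this count C6-H6 stands at 58% of its change in bond order at the transition state, and H6-N8 stands at 60% of its change in bond order. For the carbon-oxygen contact, O9-C5 stands at 83% of its change in bond order. Over all of them, the three forming and breaking bonds have made 67% of their change in bond order on average. Turning to the position of the saddle point on the path, the blind forecast that the transition state would be late holds: this is a late transition state.

Does charge pass between the molecules on the way? In the computed structure partner A has given up 0.17 e of charge at the transition state.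

What remains is the height of the climb, and an energy needs its terms stated: energies are given in electronic energy at ωB97M-V/def2-TZVP//B3LYP-D3(BJ)/def2-SVP in the gas phase, unless something else is named, and a barrier is counted from the separated molecules. What must each molecule pay to reach its shape at the saddle point, and what comes back? In the geometry calculation, the 54.8 kcal/mol of electronic energy to distort partner A, the 21.7 kcal/mol of electronic energy to distort partner B and the electronic interaction energy of -43.7 kcal/mol between them add up to the barrier of 32.8 kcal/mol in electronic energy above the separated molecules at B3LYP-D3(BJ)/def2-SVP in the gas phase. The single-point energy on that geometry yields a barrier in electronic energy above the separated molecules at ωB97M-V/def2-TZVP//B3LYP-D3(BJ)/def2-SVP in the gas phase that comes to 34.1 kcal/mol. Against that number, the blind forecast of 55.0 kcal/mol for the barrier in electronic energy above the separated molecules at ωB97M-V/def2-TZVP//B3LYP-D3(BJ)/def2-SVP in the gas phase came out 20.9 kcal/mol too high.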